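Which nitrogen of the azide ends up on the carbon that carries the methyl group and the amide nitrogen? The partners are the azide `COC(=O)[N:3]=[N+:9]=[N-:7]` and the enamide `CC(=O)N[C:6](C)=[CH2:5]`. In the azide, N3 carries the ester group, N9 stands in the middle and N7 is the terminal nitrogen. In the enamide, C6 carries the methyl group and the amide nitrogen, and C5 is the methylene end of the double bond. Two new bonds close a five-membered ring, and the ends can pair up in two ways.

One way is drawn as `COC(=O)[N:3]=[N+:9]=[N-:7].CC(=O)N[C:6](C)=[CH2:5]>>COC(=O)[N:3]1[N:9]=[N:7][C@@:6](C)(NC(C)=O)[CH2:5]1`. This is the substituted carbon at terminal nitrogen path: N3-C5 forms, N7-C6 forms, and the ring comes out as `COC(=O)N1C[C@](C)(NC(C)=O)N=N1`. The other way is drawn as `COC(=O)[N:3]=[N+:9]=[N-:7].CC(=O)N[C:6](C)=[CH2:5]>>COC(=O)[N:3]1[N:9]=[N:7][CH2:5][C@@:6]1(C)NC(C)=O`. This is the substituted carbon at substituted nitrogen path: N3-C6 forms, N7-C5 forms, and the ring comes out as `COC(=O)[N:3]1[N:9]=[N:7][CH2:5][C@@:6]1(C)NC(C)=O`. On both paths N3-N9 drops to a single bond and C5-C6 drops to a single bond. The paths differ in which end of the azide goes to which carbon.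

How far has each new bond come at the transition state? How high is each barrier from the shared starting point? And where does charge sit on the nitrogens and carbons in each transition state?

By bond order is meant the Wiberg bond order in the IAO basis, by charge the IAO charge, at B3LYP-D3(BJ)/def2-SVP. Take the substituted carbon at terminal nitrogen path up to its transition state. N3-C5 has made 37% of its change in bond order at the transition state of the substituted carbon at terminal nitrogen path, and N7-C6 has made 33% of its change in bond order. The rival path, at its own transition state, gives a different pair of bonds: N3-C6 has made 23% of its change in bond order at the transition state of the substituted carbon at substituted nitrogen path, and N7-C5 has made 40% of its change in bond order. Placed on the whole path, the transition state is early in both paths.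

Now for the heights of the two paths: here the level is ωB97M-V/def2-TZVP//B3LYP-D3(BJ)/def2-SVP in the gas phase, energies are told in electronic energy and a barrier is measured from the complex of the two partners, save where something else is named. Going from the substituted carbon at terminal nitrogen path to the substituted carbon at substituted nitrogen path lowers the barrier in electronic energy above the complex of the two partners at ωB97M-V/def2-TZVP//B3LYP-D3(BJ)/def2-SVP in the gas phase by 4.7 kcal/mol, from 30.7 kcal/mol to 26.0 kcal/mol. On the energies of the calculation, the substituted carbon at substituted nitrogen path is favoured over the substituted carbon at terminal nitrogen path, of the paths computed. And the products at the ends of the two paths? The reaction energy in electronic energy between the minima at the two ends of the path at ωB97M-V/def2-TZVP//B3LYP-D3(BJ)/def2-SVP in the gas phase on the substituted carbon at substituted nitrogen path, -24.1 kcal/mol, is lower than that on the substituted carbon at terminal nitrogen path, -21.7 kcal/mol.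

In what do the two transition states differ? Start with the new bonds. N3-C5 and N7-C6 are about equally far along at the transition state of the substituted carbon at terminal nitrogen path. On the other path, N7-C5 is further along than N3-C6 at the transition state of the substituted carbon at substituted nitrogen path.

What of N3, the nitrogen with the ester group? The charge on N3 at the transition state of the substituted carbon at substituted nitrogen path, -0.28 e, is more negative than that at the transition state of the substituted carbon at terminal nitrogen path, -0.20 e. The two carbons of the old double bond are next. The calculation shows C5 with a charge of -0.25 e at the transition state of the substituted carbon at terminal nitrogen path and C6 with a charge of 0.10 e. Beside them stand C5 with a charge of -0.32 e at the transition state of the substituted carbon at substituted nitrogen path and C6 with a charge of 0.18 e.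

What of N7, the terminal nitrogen? The charge on N7 at the transition state of the substituted carbon at substituted nitrogen path, -0.09 e, is more positive than that at the transition state of the substituted carbon at terminal nitrogen path, -0.16 e. Does that charge go along with the barrier? In this pair the lower barrier in electronic energy above the complex of the two partners at ωB97M-V/def2-TZVP//B3LYP-D3(BJ)/def2-SVP in the gas phase goes with the less negative charge on N7 at the transition state.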